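`COC(=O)C[C:9]1=[C:7](C)[CH2:1][S@:8](=O)[O:6][CH2:4]1`

I start with the ring: C1, C7, C9, C4, O6 and S8, six atoms in that order, with S8 bonded back to C1. I write the step down so that I have it in front of me: `COC(=O)C[C:9]1=[C:7](C)[CH2:1][S@:8](=O)[O:6][CH2:4]1>>COC(=O)C[C:9]([C:7](C)=[CH2:1])=[CH2:4].O=[S:8]=[O:6]`. Then I walk round the ring. C9 and C7 share the ring's carbon-carbon double bond. C7 bears a methyl group. C9 bears a methylene linked to the ester group. C1 is a methylene between C7 and S8. C4 is a methylene between C9 and O6. S8 bears a second oxygen outside the ring, and it is a stereocentre.

Now the right side. The ring is gone. One species is a four-carbon chain, C1, C7, C9, C4, with the methyl group and the ester side chain still in place. The other holds S8 with O6 and the second oxygen. Those two groups on the chain stay as drawn. S8 keeps its second oxygen.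

Two bonds break: C1-S8 and C4-O6. I go through the rest of the drawing. C1-C7 rises to a double bond. C9-C4 rises to a double bond. O6-S8 rises to a double bond. C7-C9 drops to a single bond.

The step drawn here, read from left to right, is a retro-hetero-Diels-Alder loss of sulfur dioxide from a sultine to a diene.

That leaves me two things to settle: where the transition state lies, and how the two breaking bonds relate in time. I want numbers now. My convention is the setting, unless another is named: electronic energy, B3LYP-D3(BJ)/def2-SVP, the gas phase, with a barrier measured from the minimum at the reactant end of the path. I also note that the bond orders are of Wiberg's kind, in the IAO basis and the charges are IAO charges.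

I keep my eyes on C1-S8 and C4-O6. Once 27% of the stretch of the path in which the bonds change lies behind, the electronic energy at B3LYP-D3(BJ)/def2-SVP in the gas phase has come to 14.8 kcal/mol above the minimum at the reactant end of the path; C1-S8 measures 2.19 Å (bond order 0.56), C4-O6 measures 1.78 Å (0.63).

Where on the way does the transition state lie? 40% of the stretch of the path in which the bonds change lies before the transition state. How far have the bond changes come there? Judged by how far the bond changes have come at the transition state, 54% on average (under 40% early, over 60% late), the transition state is central; the per cent of the stretch says where it lies on the way, which is another measure. And how high is that point? The calculation finds a barrier of 17.4 kcal/mol at B3LYP-D3(BJ)/def2-SVP in the gas phase, in electronic energy, above the minimum at the reactant end of the path. Beside it I set a barrier of 23.7 kcal/mol at ωB97M-V/def2-TZVP//B3LYP-D3(BJ)/def2-SVP in the gas phase, in electronic energy, above the minimum at the reactant end of the path.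

Do C1-S8 and C4-O6 change together or one after the other? Along the path C4-O6 and C1-S8 change together. And where is the midpoint of each? C4-O6 is half changed at 36% of the stretch of the path in which the bonds change, and C1-S8 is half changed at 39% of that stretch.

I go on along the path, still with C1 and S8, C4 and O6 in view. Once 100% of the stretch of the path in which the bonds change lies behind, the electronic energy at B3LYP-D3(BJ)/def2-SVP in the gas phase has come to 8.1 kcal/mol above the minimum at the reactant end of the path; C1-S8 measures 2.77 Å (bond order 0.10), C4-O6 measures 2.73 Å (0.04).

The path goes on beyond the point at 100% of that stretch: the energy there is still 3.3 kcal/mol above the minimum at the product end of the path. The step carries a reaction energy of 4.8 kcal/mol at B3LYP-D3(BJ)/def2-SVP in the gas phase, in electronic energy, between the minima at the two ends of the path. The path computed for this step runs through the exo saddle point, though the endo one is lower in energy.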